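`CC(C)[SiH2:8][C:3](C)=[O:4]`

Si8-O4 forms and Si8-C3 breaks in `CC(C)[SiH2:8][C:3](C)=[O:4]>>CC(C)[SiH2:8][O:4][C:3]C`. The step drawn here, read from left to right, is a 1,2-shift of silicon from carbon to oxygen in an acylsilane. In the reactant, C3 is the carbonyl carbon: it carries a methyl group and Si8 and is double-bonded to O4. Si8 bears two hydrogens and an isopropyl group, attached through the methine carbon of that group. The product is a carbene: C3 has two bonds, one to its methyl group and one to O4, and carries no hydrogen. O4, terminal in the reactant, bridges C3 and Si8 in the product. C3-O4 drops to a single bond. No ring is drawn on either side, and neither structure carries a formal charge. Every structure stays as optimised in the gas phase; a solvent model changes the energy alone; as its zero a barrier has the reactant at its lowest located minimum; the barriers told here are electronic energies, all at B3LYP-D3(BJ)/def2-SVP. For this step a barrier of 36.6 kcal/mol in the gas phase stands beside one of 37.0 kcal/mol in a conductor-like polarizable continuum model of acetonitrile: the change of medium shifts the barrier by +0.4 kcal/mol. With 105 steps of this class counted, this change of medium moves the barrier by +1.0 kcal/mol in the median; +0.2 kcal/mol to +1.7 kcal/mol covers eight of ten steps; this step is one of the counted; it lies within that span. Should a further step of the class come up, add 1.0 kcal/mol to the value in the gas phase, and the result estimates that step's barrier in the conductor-like model of acetonitrile, in most cases within 0.8 kcal/mol, the span's greatest distance from the median; no error of a continuum model is in that margin, only the spread of the shift; the margin of this class is larger than half of its median shift (0.8 kcal/mol against 1.0 kcal/mol): in eight of ten counted steps the barrier shifts the same way, by +0.2 kcal/mol at one end and +1.7 kcal/mol at the other. For the step at hand, 36.6 kcal/mol plus 1.0 kcal/mol gives 37.6 kcal/mol; computed in the conductor-like model of acetonitrile, the barrier is 37.0 kcal/mol, a distance of 0.6 kcal/mol, inside the margin; without the 1.0 kcal/mol of the rule the gap is 0.4 kcal/mol, the smaller of the two: here the 1.0 kcal/mol takes the estimate further off.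

How often such an estimate holds was counted on some computed cases of the class; for further cases it may hold less often.

On the same geometries the more reliable ωB97M-V/def2-TZVP gives this step a gas-phase barrier of 29.3 kcal/mol.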